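The ring of atoms in which the bonds change has five members at the saddle point of `N#CC[N:2]=[N+:9]=[N-:3].CC(=O)[C:4]#[CH:1]>>CC(=O)[c:4]1[n:3][n:9][n:2](CC#N)[cH:1]1`. The step drawn here, read from left to right, is a 1,3-dipolar cycloaddition of an azide to an alkyne.

The five reacting atoms are N2, N9 and N3 of the azide and C4 and C1 of the alkyne. The azide `N#CC[N:2]=[N+:9]=[N-:3]` is azidoacetonitrile: a chain of three nitrogen atoms drawn with two double bonds, N2-N9 and N9-N3. The central atom N9 carries a formal positive charge and the end atom N3 a formal negative charge. N2, at the opposite end of the chain, bears a methylene group, and that methylene carbon carries a cyano group. The alkyne `[CH:1]#[C:4]C(C)=O` is a methyl ketone with a carbon-carbon triple bond, C1-C4. C1 bears a hydrogen atom and C4 bears the acetyl group.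

Two bonds form, and each joins the azide to the alkyne. N2-C1 forms between the substituted end of the nitrogen chain and the hydrogen-bearing alkyne carbon. N3-C4 forms between the negatively charged end of the chain and the alkyne carbon that bears the acetyl group. N2-N9 drops to a single bond. C1-C4, a triple bond in the alkyne, is a double bond when the product is written with localised bonds. The cyano group and the carbonyl group are drawn unchanged on both sides.

The product `CC(=O)[c:4]1[cH:1][n:2](CC#N)[n:9][n:3]1` is a neutral triazole whose ring is closed by N2-C1 and N3-C4, with the formal charges of the azide gone. Its cyanomethyl group stands on N2 and its acetyl group on C4, with the hydrogen-bearing C1 between them.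

B3LYP-D3(BJ)/def2-SVP for energies, geometries and harmonic frequencies alike, ideal gases at 298.15 K and 1 atm each; in this class two molecules meet at the saddle point, and barriers count from the separated molecules. A Gibbs free energy of activation adds to the electronic barrier the changes in zero-point energy, thermal enthalpy and, times minus the temperature, entropy. The barrier goes from 10.8 kcal/mol in electronic energy to 23.3 kcal/mol in free energy: by +12.5 kcal/mol. The entropy term alone comes to +12.2 kcal/mol: at the saddle point two molecules move as one unit, and free motion has turned into vibration. 132 reactions counted for the class: a median correction of +12.4 kcal/mol, four in five between +11.5 kcal/mol and +14.1 kcal/mol; here it lies inside that range. Among these reactions a correction of +12.4 kcal/mol brought the electronic barrier to the one in free energy, within a margin of 1.7 kcal/mol, in at least four cases in five. This reaction's own sum, 23.2 kcal/mol, misses the computed 23.3 kcal/mol by 0.1 kcal/mol: inside the margin.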